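Which groups sit on the reacting atoms of `C[S@+:6]([CH2-:2])[CH2:3]/[CH:7]=[CH:9]/C1CCCC1>>C[S:6][CH2:2][C@H:9](C1CCCC1)[CH:7]=[CH2:3]`? S6 is a sulfur with a formal positive charge and three carbon substituents: a methyl group, the methylene C2, which has a formal negative charge, and the allylic methylene C3. S6 is drawn as a stereocentre. C3 is joined to C7, and C7 is joined by a trans double bond to C9. C7 bears one hydrogen. C9 bears one hydrogen and a cyclopentyl group, a saturated ring of five carbons.

The step drawn here, read from left to right, is a [2,3]-sigmatropic rearrangement of an allylic sulfonium or ammonium ylide.

Which atoms meet, and which bond gives way? The reactant holds an open chain that runs from C2 through S6, C3 and C7 to C9. The two ends of that chain are the atoms that meet: C9-C2 forms, a new carbon-carbon bond. C3-S6 breaks, and the allyl unit leaves the sulfur at that end. Within the allyl unit, C7-C3 rises to a double bond and C9-C7 drops to a single bond. One bond forms and one breaks. At the saddle point the reacting atoms form a ring of five atoms.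

What is new in the product `[CH2:3]=[CH:7][C@H:9]([CH2:2][S:6]C)C1CCCC1`? It is a neutral thioether with no formal charges. S6 bears the methyl group and C2. C9 is a new stereocentre as drawn, with one hydrogen, the cyclopentyl group, C2 and C7 as its four substituents. C3 is now a terminal methylene of a vinyl group.

The geometries come from B3LYP-D3(BJ)/def2-SVP; the barriers, electronic energies in the gas phase, count from the reactant at its lowest located minimum. From B3LYP-D3(BJ)/def2-SVP to ωB97M-V/def2-TZVP this step's barrier goes from 1.2 kcal/mol to 5.8 kcal/mol: by +4.6 kcal/mol. Among the 31 steps of its class computed alike the median move is +6.3 kcal/mol; between +4.0 kcal/mol and +8.8 kcal/mol lie eight of ten: this step lies inside that span. A next step of this class computed alike: its barrier at B3LYP-D3(BJ)/def2-SVP plus the class's median, give or take 2.5 kcal/mol, is what to expect at ωB97M-V/def2-TZVP: it held in eight of ten or more of these steps. This step's own sum, 7.5 kcal/mol, misses its barrier at ωB97M-V/def2-TZVP by 1.7 kcal/mol: within the allowance; without the median added the miss is 4.6 kcal/mol; this step is itself among the 31 steps counted.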